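`N#Cc1cccc([C:3]#[N+:5][O-:6])c1.C[C:7]#[CH:9]>>C[c:7]1[c:3](-c2cccc(C#N)c2)[n:5][o:6][cH:9]1`

`N#Cc1cccc([C:3]#[N+:5][O-:6])c1.CO[C:7]#[CH:9]>>CO[c:7]1[c:3](-c2cccc(C#N)c2)[n:5][o:6][cH:9]1`

The pair shown is made of two reactions of a single class: from left to right as drawn, a 1,3-dipolar cycloaddition of a nitrile oxide to an alkyne each time.

One group is swapped between the two drawings: a methyl group in the methyl member, a methoxy group, bonded through its oxygen, in the methoxy member. Left-hand side, both members: two separate molecules. One is the same nitrile oxide each time, a linear C3, N5, O6 chain with a positive formal charge on N5 and a negative one on O6; C3 is attached to a benzene ring with a cyano group in the meta position. The other is a terminal alkyne, with C7 triple-bonded to C9 and a hydrogen on C9. Right-hand side, both members: one molecule, an isoxazole, whose five-membered ring runs C3, N5, O6, C9, C7 and back to C3. The formal charges are gone. Two new bonds appear on this side, C3-C7 and O6-C9, and the drawing has no bond broken outright. C3-N5 and C7-C9 are triple bonds on the left-hand side and double bonds in the ring on the right-hand side. The swapped group is bonded to C7 in each member, directly on an atom whose bonds change. On the left-hand side that is the inner alkyne carbon; on the right-hand side it is the ring carbon between C3 and C9.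

The reaction energies compared are electronic ones, from the single level B3LYP-D3(BJ)/def2-SVP; one definition serves both members: right-hand side less left-hand side, taken between the separate, relaxed molecules of the two sides; which member has the lower, that is the more negative, reaction energy is said only for differences above 1.0 kcal/mol; structures are not part of the comparison: reactants and products are the gas-phase ones in both media.

In the gas phase, -79.4 kcal/mol is computed as the reaction energy of the methyl member, -86.6 kcal/mol as that of the methoxy member: the methoxy member is lower in reaction energy by 7.2 kcal/mol.

Taken in a conductor-like polarizable continuum model of toluene, the reaction energy is -78.3 kcal/mol in the methyl member's case and -85.1 kcal/mol in the methoxy member's: a difference of 6.8 kcal/mol, and the methoxy member lies lower.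

Subtracting the methyl member's reaction energy from the methoxy member's gives the energy of a formal exchange: the methoxy member's reaction forwards, the methyl member's backwards.

Between the gas phase and the conductor-like model of toluene the shifts in reaction energy are +1.1 kcal/mol for the methyl member, +1.5 kcal/mol for the methoxy member; that takes the difference from -7.2 kcal/mol to -6.8 kcal/mol: a change of 0.4 kcal/mol.

For this class the count runs over 101 pairs, which draw on 82 reactions: signs aside, the median is 1.2 kcal/mol for a reaction energy's shift and 0.2 kcal/mol for a difference's change, and 0.5 kcal/mol bounds the change in eight pairs out of ten; a lower member is named in the gas phase in 61 pairs; in the conductor-like model of toluene that member stays lower in 58, gives way in none, and the call is too close in 3; this pair is part of that count.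

For one more pair from the class, estimate the difference in the conductor-like model of toluene by the one in the gas phase; eight times out of ten the two lie within 0.5 kcal/mol; in 58 of the 61 ranked pairs the lower member stays the same; the 0.2 kcal/mol of a difference compares with 1.2 kcal/mol for a reaction energy on its own: at least double; the accuracy of the continuum model is not what these counts test.

Held against that rule, this pair's difference changes by 0.4 kcal/mol, within the rule's 0.5 kcal/mol; in the gas phase as in the conductor-like model of toluene, the lower reaction energy belongs to the methoxy member.

How often such an estimate holds was counted on some computed cases of the class; for further cases it may hold less often.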